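Start with what you can read off the drawing. Here is the nitro member: `C/[N:8]=[CH:2]/[C:9]([N+](=O)[O-])=[CH:3]\[O:6][C:1](C)=O>>C[N:8](/[CH:2]=[C:9](/[N+](=O)[O-])[CH:3]=[O:6])[C:1](C)=O`. An acetyl group sits on O6 through C1, and the imine nitrogen N8 carries a methyl group. The other member is `C/[N:8]=[CH:2]/[C:9](=[CH:3]\[O:6][C:1](C)=O)C(F)F`, where a difluoromethyl group replaces the nitro group on C9. What has to happen in both? N8-C1 forms and O6-C1 breaks, moving the acetyl group from oxygen to nitrogen. Along the chain, N8-C2 drops to a single bond, C2-C9 gains double-bond character, C9-C3 drops to a single bond, and C3-O6 rises to a double bond. Where is the change? C9 is joined to C2 and C3, two bonds from N8 and two from O6, and it neither gains nor loses a bond as drawn.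

What should a group in that position do? The forecaster pictured a transition state with partial negative charge spread over N8, C2, C9, C3 and O6. It reasoned that a group stabilising that charge would make O6 a better leaving group. The forecaster judged that the nitro group would act by induction and conjugation, while the difluoromethyl group should act by induction alone. It thought the pull on the lone pair of N8 would be a secondary matter. The forecaster expected the nitro member to have the lower barrier, and it guessed a size for the gap between the two.

Now for the energies: unless something else is named, an energy here is an electronic energy at ωB97M-V/def2-TZVP on geometries from B3LYP-D3(BJ)/def2-SVP in the gas phase, and a barrier is counted from the reactant at its lowest located minimum. On the order of the two members, the blind forecast that the nitro member would have the lower barrier holds: the barrier in electronic energy above the reactant at its lowest located minimum at ωB97M-V/def2-TZVP//B3LYP-D3(BJ)/def2-SVP in the gas phase for the nitro member, 7.9 kcal/mol, is lower than that for the difluoromethyl member, 13.8 kcal/mol. The blind forecast of 4.0 kcal/mol for the gap by which the nitro member would lie below the other, both barriers taken in electronic energy above the reactant at its lowest located minimum at ωB97M-V/def2-TZVP//B3LYP-D3(BJ)/def2-SVP in the gas phase, came out 1.9 kcal/mol too small, which counts as a hit. How high is each barrier, one member against the other? In the calculation, the barrier in electronic energy above the reactant at its lowest located minimum at ωB97M-V/def2-TZVP//B3LYP-D3(BJ)/def2-SVP in the gas phase of the difluoromethyl member lies 5.9 kcal/mol above that of the nitro member.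

Now look at each transition state in turn. The bond orders are of Wiberg's kind, in the IAO basis, at B3LYP-D3(BJ)/def2-SVP. How far have N8-C1 and O6-C1 come in each member? The two members are about the same in the mean share of their change in bond order that the two forming and breaking bonds have made, the share of its change in bond order that N8-C1 has made, the share of its change in bond order that O6-C1 has made and the synchronicity, all at the transition state. And where on the path does the saddle point lie? For this pair, the transition state is early in both members. Where does the step end? The reaction energy in electronic energy between the separate, relaxed molecules of the two sides at ωB97M-V/def2-TZVP//B3LYP-D3(BJ)/def2-SVP in the gas phase for the nitro member, -11.0 kcal/mol, is lower than that for the difluoromethyl member, -5.9 kcal/mol. Finally, you can set all this beside the barriers from the method used for the geometries, where the barrier in electronic energy above the reactant at its lowest located minimum at B3LYP-D3(BJ)/def2-SVP in the gas phase for the nitro member, 5.0 kcal/mol, is lower than that for the difluoromethyl member, 12.1 kcal/mol.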